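In `N#CC[C:4]#[CH:3].C[S:6][OH:9]>>C[S@@:6]([C:4](CC#N)=[CH2:3])=[O:9]` the bonds to account for are C4-S6 and C3-H9, which form, and O9-H9, which breaks. The step drawn here, read from left to right, is a syn addition of a sulfenic acid to an alkyne over five centres, giving the vinyl sulfoxide. Partner A is `[CH:3]#[C:4]CC#N`, which bears C3 and C4, and partner B is `C[S:6][OH:9]`, which bears S6, H9 and O9.

The drawing shows what surrounds these atoms. C3 is the terminal carbon of the triple bond, and C4 carries a methylene group that leads to the cyano group. S6 carries a methyl group and O9, and H9 sits on O9. In the product, C3-C4 is drawn as a double bond, and so is S6-O9. Does this change pass through an intermediate? The path runs in one stage.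

How long are the three bonds at the transition state? The optimised structure has C3-H9 at 1.50 Å and C4-S6 at 2.34 Å and O9-H9 at 1.13 Å at the transition state. The ends of the path have O9-H9 at 0.97 Å at the reactant end of the path, C3-H9 at 1.10 Å at the product end of the path and C4-S6 at 1.84 Å.

How far has each bond come? Charges are IAO charges and bond orders are Wiberg bond orders in the IAO basis, at B3LYP-D3(BJ)/def2-SVP. C3-H9 has covered 34% of the way to its product bond order at the transition state. C4-S6 has covered 48% of the way to its product bond order. O9-H9 has covered 35% of the way to its product bond order. On average the three forming and breaking bonds stand at 39% of their change in bond order, and the transition state is early.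

What of the two bonds that share H9? Along the path O9-H9 and C3-H9 change together.

Which partner gives up charge on the way to the transition state? Partner B has given up 0.22 e of charge at the transition state, and partner A has taken up 0.22 e of charge at the transition state. On S6 the calculation shows a charge of 0.32 e on S6 at the reactant end of the path and a charge of 0.63 e on S6 at the transition state.

What does it cost to bend each partner into shape, and what is paid back? Here the level is ωB97M-V/def2-TZVP//B3LYP-D3(BJ)/def2-SVP in the gas phase, energies are told in electronic energy and a barrier is measured from the separated molecules, save where something else is named. The electronic distortion energy of partner A at B3LYP-D3(BJ)/def2-SVP in the gas phase, 21.4 kcal/mol, is larger than that of partner B, 14.5 kcal/mol. Against this cost stands an electronic interaction energy of -31.5 kcal/mol between the two distorted partners at the transition state at B3LYP-D3(BJ)/def2-SVP in the gas phase.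

How high is the climb? The calculation finds a 10.6 kcal/mol barrier at ωB97M-V/def2-TZVP//B3LYP-D3(BJ)/def2-SVP in the gas phase, in electronic energy, above the separated molecules.

Where does the step end? Computed from one side of the reaction to the other, it comes to a -33.6 kcal/mol reaction energy at ωB97M-V/def2-TZVP//B3LYP-D3(BJ)/def2-SVP in the gas phase, in electronic energy, between the separate, relaxed molecules of the two sides.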